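`Fc1ccc([N:4]=[N+:9]=[N-:2])cc1.C[C:6]1=[CH:1]C1`

Two bonds have to be made in this step: N4-C6 forms, joining the aryl-bearing nitrogen to the methyl-bearing carbon, and N2-C1 forms, joining the terminal nitrogen to the carbon that bears hydrogen. Two drawn double bonds give way to them: N4-N9 drops to a single bond, and C6-C1 drops to a single bond. As drawn, no bond breaks outright. The link between N2 and N9 is drawn as a double bond on both sides of the arrow.

The first molecule, `Fc1ccc([N:4]=[N+:9]=[N-:2])cc1`, is an aryl azide. Its chain of three nitrogens runs from N4, which carries the aromatic ring, through the central N9, with a formal positive charge, to the terminal N2, with a formal negative charge. The fluorine stands para to the ring carbon that bears N4.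

The second molecule, `C[C:6]1=[CH:1]C1`, is a cyclopropene. Its three-membered ring consists of C6, C1 and a methylene carbon that carries no label. C6 bears the methyl group, and C1 bears one hydrogen.

The product is `C[C@:6]12C[C@H:1]1[N:2]=[N:9][N:4]2c1ccc(F)cc1`, a neutral bicycle with no formal charges left. Its five-membered ring contains N4, N9, N2, C1 and C6, and its three-membered ring contains C1, C6 and the methylene carbon, so the two rings share both of these labelled carbons. The methyl group stays on C6, which is now bonded to N4, C1, the methylene carbon and the methyl carbon. C1 is bonded to N2, C6, the methylene carbon and its hydrogen. The para-fluorophenyl group stays on N4, now a ring nitrogen. C6 and C1 are both drawn as stereocentres.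

This reaction's class has a card, which rests on 52 reactions of our own computing; each is, as drawn, a 1,3-dipolar cycloaddition of an azide to an alkene, and has a path that joins its two ends; all of them pair an azide with a cyclopropene. The level is ωB97M-V/def2-TZVP//B3LYP-D3(BJ)/def2-SVP in the gas phase, the energies are electronic, and a barrier counts from the separated molecules. The card's median barrier is 14.8 kcal/mol, and eight of ten of its barriers lie between 13.7 kcal/mol and 15.8 kcal/mol. As an estimate for a member left out, the median of the others has a mean absolute error of 0.9 kcal/mol; for 90% of the members it lies within two kcal/mol. Made without this reaction, the estimate is 14.8 kcal/mol. The calculation gives a barrier of 14.5 kcal/mol. That lies inside the span of the card's middle eight tenths. At 0.3 kcal/mol too high, the estimate's miss is smaller than the card's mean error of 0.9 kcal/mol. At the saddle point, for N4-C6 eight of ten of the card's reactions have 2.21 Å to 2.31 Å, the card estimates 2.25 Å, and the calculation gives 2.30 Å; for N2-C1 eight of ten of the card's reactions have 2.19 Å to 2.26 Å, the card estimates 2.23 Å, and the calculation gives 2.19 Å. By how far its bonds have changed, this is an early transition state.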